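`N/[C:1](=[NH+:4]/[CH3:9])[C@@H:7](O)[O-:3]`

Take C9-O3, which has to form, and C9-N4, which has to break, and read both off `N/[C:1](=[NH+:4]/[CH3:9])[C@@H:7](O)[O-:3]>>[H]/[N:4]=[C:1](/N)[CH:7](O)[O:3][CH3:9]`. The class of this step gathers steps that start from one molecule, drawn from a public data set and recomputed alike, in each of which, as here, a carbon-oxygen bond forms and a carbon-nitrogen bond breaks. Of a structure only the changing bonds, and which of them have an atom in common, decide on membership; 10 non-hydrogen atoms is the largest member's size.

What is the reactant, then? You are looking at one small molecule that carries two formal charges, a plus and a minus, and these cancel. Where does the plus charge sit? On N4, which bears the methyl carbon C9 and one hydrogen and shares a double bond with C1. What else is attached to C1? An amino group and the carbon C7, which gives C1 three neighbours in all. And C7? It bears a hydroxyl group, one hydrogen and the oxygen O3, and O3 carries the minus charge. Now trace the chain from one charged atom to the other: N4, C1, C7, O3, four atoms in a row, with the methyl group on N4 at one end and a bare oxygen at the other. The bond that forms joins C9 to the atom at the opposite end of that row, and the bond that breaks is the one that held C9 on N4.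

What is new in the product? O3, now uncharged, bears C9 as a methoxy group on C7; N4, now uncharged, bears its hydrogen alone.

The geometries come from B3LYP-D3(BJ)/def2-SVP; the barriers, electronic energies in the gas phase, count from the minimum at the reactant end of the path. -0.7 kcal/mol: by so much this step's barrier moves from B3LYP/def2-SVP, 67.5 kcal/mol, to B3LYP-D3(BJ)/def2-SVP, 66.8 kcal/mol. In its class, 145 steps computed alike, the same change comes to +0.8 kcal/mol in the median and to between +0.2 kcal/mol and +1.2 kcal/mol in eight of ten: this step lies under the lower end of that span. Add the class's median to a barrier at B3LYP/def2-SVP: in eight of ten or more of these steps the sum lay within 0.6 kcal/mol of the barrier at B3LYP-D3(BJ)/def2-SVP; on a next step of the class allow for as much. With nothing added this step's barriers at B3LYP/def2-SVP and at B3LYP-D3(BJ)/def2-SVP lie 0.7 kcal/mol apart; adding the median gives 68.3 kcal/mol and leaves 1.5 kcal/mol: outside the allowance; for this one step adding the median widens the miss. This step is one of the 145 steps counted.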